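The bonds that have to be made and broken, named by their atom labels, can be read off this reaction: `FC(F)(F)[C:1]1=[C:6](c2ccco2)[C:10](=[O:3])[C:7](=[O:9])[O:5]1>>[O+:9]#[C-:7].FC(F)(F)[C:1](=[O:5])[C:6](c1ccco1)=[C:10]=[O:3]`. The step drawn here, read from left to right, is a loss of carbon monoxide from a furan-2,3-dione to an alpha-oxoketene.

The reactant, `[O:9]=[C:7]1[O:5][C:1](C(F)(F)F)=[C:6](c2ccco2)[C:10]1=[O:3]`, is built on a five-membered ring. Going round it, the ring runs O5, C1, C6, C10, C7 and back to O5. C1 is joined to the ring oxygen O5 and carries a trifluoromethyl group, and it is double-bonded to C6. C6 carries a furan ring, attached through the furan carbon next to the furan oxygen. C10 is a ketone carbon bearing O3. C7 is the carbonyl carbon of the ring's ester link: it bears O9 and is held in the ring by single bonds to O5 and C10. The two carbonyl carbons, C10 and C7, therefore sit side by side.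

Two bonds break, O5-C7 and C7-C10, and both of them belong to C7. No bond forms between atoms that were unconnected in the reactant. The rest of the work is done on bonds that are already there. O5-C1 rises to a double bond, C10-C6 rises to a double bond, C7-O9 rises to a triple bond, and C6-C1 drops to a single bond. The trifluoromethyl group and the furan ring keep all their own bonds.

The ring is open in `[O:3]=[C:10]=[C:6]([C:1](=[O:5])C(F)(F)F)c1ccco1`. C1 is now a ketone carbon bearing O5 and the trifluoromethyl group, and C6 and C10 form the ketene unit that ends in O3. C7 and O9 depart as `[C-]#[O+]`.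

Gas phase, electronic energies, barriers from the reactant at its lowest located minimum; the geometries come from B3LYP-D3(BJ)/def2-SVP. At B3LYP-D3(BJ)/def2-SVP this step's barrier is 30.9 kcal/mol, at B3LYP-D3(BJ)/def2-TZVP 26.7 kcal/mol: a move by -4.2 kcal/mol. The class's own record, 219 steps computed alike: a median move of -3.4 kcal/mol, eight of ten from -4.3 kcal/mol to -2.9 kcal/mol: this step lies inside that span. A next step of this class computed alike: its barrier at B3LYP-D3(BJ)/def2-SVP plus the class's median, give or take 0.9 kcal/mol, is what to expect at B3LYP-D3(BJ)/def2-TZVP: it held in eight of ten or more of these steps. Held against this step: the sum, 27.5 kcal/mol, lies 0.8 kcal/mol from the barrier at B3LYP-D3(BJ)/def2-TZVP, 26.7 kcal/mol: inside the allowance.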